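Question: which bonds change, and between which atoms, when the ring on the left of `c1ccc([C@H:8]2[CH:5]=[CH:7][CH2:6]2)nc1>>c1ccc(/[CH:8]=[CH:5]/[CH:7]=[CH2:6])nc1` opens to the chain on the right?

Answer: the reactant, `[CH:7]1=[CH:5][C@H:8](c2ccccn2)[CH2:6]1`, carries a single substituent, a pyridine ring, which sits on C8 and is joined through the ring carbon next to the pyridine nitrogen. As drawn, from left to right, this step is an electrocyclic ring opening of a cyclobutene.

The four-membered ring of the reactant runs through C8, C5, C7 and C6, and C6 is bonded back to C8. C8 is the one stereocentre of the molecule: it bears the pyridine ring, one hydrogen, and its two ring neighbours C5 and C6. C5 and C7 are the two alkene carbons, each with one hydrogen, and they share the only double bond of the four-membered ring. C6 is a methylene group and carries no substituent. C5 and C6 are therefore the two neighbours of the substituted carbon: one is an alkene carbon and the other a saturated one.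

Four bonds of the carbon skeleton change. C8-C6 breaks, and this single bond is the one that opens the ring. C5-C7 drops to a single bond. C8-C5 rises to a double bond. C7-C6 rises to a double bond. The pyridine ring has no labelled atom and stands unchanged on both sides of the arrow, still attached to C8.

The product, `[CH2:6]=[CH:7]/[CH:5]=[CH:8]/c1ccccn1`, is a conjugated diene, an open chain of the same four carbons with its new double bonds at C8-C5 and C7-C6. C8 now bears the pyridine ring and one hydrogen, with its double bond drawn trans, and C6 ends the chain as a methylene group.

B3LYP-D3(BJ)/def2-SVP for energies, geometries and harmonic frequencies alike, an ideal gas at 298.15 K and 1 atm; in this class one molecule passes through the saddle point, and barriers count from the reactant at its lowest located minimum. From electronic to Gibbs free energy a barrier adds three changes: zero-point energy, thermal enthalpy, and entropy times minus the temperature. In electronic energy 28.3 kcal/mol, in free energy 27.0 kcal/mol: this reaction's correction comes to -1.3 kcal/mol. 208 reactions counted for the class: a median correction of -1.8 kcal/mol, four in five between -2.5 kcal/mol and -1.3 kcal/mol; here it lies at the upper end of that range. Taking 1.8 kcal/mol off the electronic barrier of each of these reactions gave the one in free energy to within 0.7 kcal/mol in at least four cases in five: the margin to keep. What the median correction gives here, 26.5 kcal/mol, misses the computed 27.0 kcal/mol by 0.5 kcal/mol: inside the margin.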